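In the drawn reactant `O=[C:9]1[O:2][CH2:1][CH:7]=[CH:4][C@H:3]1C1CCC1`, a cyclobutyl group sits on C3, and the carbonyl carbon C9 stands right next to it. The ring oxygen O2 links C9 to the methylene end C1, and C4 and C7 carry the ring's double bond. The reactant is a six-membered lactone. The products are carbon dioxide, `O=[C:9]=[O:2]`, and the cyclobutyl diene `[CH2:1]=[CH:7]/[CH:4]=[CH:3]\C1CCC1`. C3-C9 breaks and C1-O2 breaks. C3-C4 and C7-C1 each rise to a double bond, O2-C9 rises to a double bond, and C4-C7 drops to a single bond.

The forecaster pictured a concerted cycloreversion, the reverse of a cycloaddition of a diene with carbon dioxide. It reasoned that two bonds must be stretched before the transition state would give back any stabilization. The carbonyl should also be poorly set up to become linear carbon dioxide. The forecaster judged the cyclobutyl group a simple alkyl group that should ease the climb slightly. For the energy balance, it reasoned that carbon dioxide and the new conjugation should outweigh the two broken single bonds. The electronic energy was thought to fall on going to the products.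

From here on, what follows is electronic energy at ωB97M-V/def2-TZVP on geometries from B3LYP-D3(BJ)/def2-SVP in the gas phase wherever nothing else is named, with each barrier counted from the reactant at its lowest located minimum. For the saddle point, the calculation gives a 49.8 kcal/mol barrier in electronic energy above the reactant at its lowest located minimum at ωB97M-V/def2-TZVP//B3LYP-D3(BJ)/def2-SVP in the gas phase. The blind forecast of 41.0 kcal/mol for the barrier in electronic energy above the reactant at its lowest located minimum at ωB97M-V/def2-TZVP//B3LYP-D3(BJ)/def2-SVP in the gas phase lies 8.8 kcal/mol under the calculated value. Across the whole step comes a reaction energy in electronic energy between the separate, relaxed molecules of the two sides at ωB97M-V/def2-TZVP//B3LYP-D3(BJ)/def2-SVP in the gas phase that comes to 1.1 kcal/mol. On the energy balance, the blind forecast of -12.0 kcal/mol for the reaction energy in electronic energy between the separate, relaxed molecules of the two sides at ωB97M-V/def2-TZVP//B3LYP-D3(BJ)/def2-SVP in the gas phase lies 13.1 kcal/mol under the calculated value.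

Now up the ladder of energy kinds, same saddle point throughout. Going from electronic energy to electronic energy with zero-point energy at B3LYP-D3(BJ)/def2-SVP in the gas phase lowers the barrier, counted from the reactant at its lowest located minimum, by 2.4 kcal/mol. That leaves a 47.4 kcal/mol barrier in electronic energy with zero-point energy above the reactant at its lowest located minimum at ωB97M-V/def2-TZVP//B3LYP-D3(BJ)/def2-SVP in the gas phase. The next rung is a 47.6 kcal/mol barrier in enthalpy above the reactant at its lowest located minimum at ωB97M-V/def2-TZVP//B3LYP-D3(BJ)/def2-SVP in the gas phase.

The free energy of activation is the free-energy gap between the saddle point and the reactant, the quantity that enters a rate. The first version to note is a 47.8 kcal/mol barrier in free energy (harmonic, 1 atm) above the reactant at its lowest located minimum at ωB97M-V/def2-TZVP//B3LYP-D3(BJ)/def2-SVP in the gas phase. Going from electronic energy to free energy (harmonic, 1 atm) at B3LYP-D3(BJ)/def2-SVP in the gas phase lowers the barrier, counted from the reactant at its lowest located minimum, by 2.0 kcal/mol. The low modes get their own treatment in a 47.5 kcal/mol barrier in free energy (low modes after Grimme, 1 atm) above the reactant at its lowest located minimum at ωB97M-V/def2-TZVP//B3LYP-D3(BJ)/def2-SVP in the gas phase. A change of standard state brings a 47.8 kcal/mol barrier in free energy (harmonic, 1 M) above the reactant at its lowest located minimum at ωB97M-V/def2-TZVP//B3LYP-D3(BJ)/def2-SVP in the gas phase. With both choices made, the entry is a 47.5 kcal/mol barrier in free energy (low modes after Grimme, 1 M) above the reactant at its lowest located minimum at ωB97M-V/def2-TZVP//B3LYP-D3(BJ)/def2-SVP in the gas phase.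

Last question: where does the count start? The minimum at the reactant end of the path is a starting point of its own, and from it the climb comes out as a 49.8 kcal/mol barrier in electronic energy above the minimum at the reactant end of the path at ωB97M-V/def2-TZVP//B3LYP-D3(BJ)/def2-SVP in the gas phase.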